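Question: for the cycloaddition `C[CH:7]=[N+:9]=[N-:3].CC[C:2](C)=[CH2:8]>>CC[C@@:2]1(C)[C@@H:7](C)[N:9]=[N:3][CH2:8]1`, follow the bond changes along the computed path and state where the transition state lies and how high the barrier is.

Answer. Start with the groups on the reacting atoms. In `C[CH:7]=[N+:9]=[N-:3]` the carbon C7 carries a methyl group and one hydrogen and is doubly bonded to the central nitrogen N9, which bears the formal positive charge. N9 is in turn doubly bonded to the terminal nitrogen N3, which bears the formal negative charge. In `CC[C:2](C)=[CH2:8]` the carbon C2 carries a methyl group and an ethyl group, while its partner C8 is an unsubstituted methylene end. The product `CC[C@@:2]1(C)[C@@H:7](C)[N:9]=[N:3][CH2:8]1` is a ring made of C2, C7, N9, N3 and C8. In it C2 has become a quaternary carbon joined to C7, and the methylene C8 is joined to N3.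

Two bonds are therefore new: C7-C2 forms, and N3-C8 forms. Within the partners, C7-N9 drops to a single bond and C2-C8 drops to a single bond. The double bond of the product stands between N9 and N3. At the transition state the reacting atoms form a ring of five atoms.

Three questions are open. How many stages does the path have? Where on it does the transition state lie? How do the two new bonds stand relative to each other at that place?

Two conventions come in before any value. For the energies, the level is B3LYP-D3(BJ)/def2-SVP in the gas phase and the energies are given in electronic energy, unless something else is named; a barrier is counted from the complex of the two partners. For the bonding, the bond orders are of Wiberg's kind, in the IAO basis.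

On the shape of the path, the path runs in one stage.

Now walk along it from the reactant end, watching the two gaps between the partners, the one from the substituted carbon of the diazo compound to the quaternary centre in the making, and the one from the terminal nitrogen to the methylene end. In the calculation, at 4% of the stretch of the path in which the bonds change the electronic energy at B3LYP-D3(BJ)/def2-SVP in the gas phase is 9.8 kcal/mol above the complex of the two partners, with C7-C2 at 2.71 Å (bond order 0.06), N3-C8 at 2.59 Å (0.06).

Next comes the top of the profile. Where does it stand? According to the computed path, the transition state lies at 41% of the stretch of the path in which the bonds change. By another yardstick, judged by how far the bond changes have come, the transition state is early. How do the two new bonds compare there? The bond orders show that at the transition state, C7-C2 and N3-C8 are about equally far along.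

Beyond the top, the thing to look at is again the pair of gaps and their bond orders, now on the product side of the saddle point. There, at 51% of the stretch of the path in which the bonds change the electronic energy at B3LYP-D3(BJ)/def2-SVP in the gas phase is 17.7 kcal/mol above the complex of the two partners, with C7-C2 at 2.17 Å (bond order 0.48), N3-C8 at 2.14 Å (0.46).

That leaves the height of the climb, taken from the complex to the saddle point. The geometry's own method yields a barrier in electronic energy above the complex of the two partners at B3LYP-D3(BJ)/def2-SVP in the gas phase that comes to 19.1 kcal/mol. A single-point energy on the same geometries yields a barrier in electronic energy above the complex of the two partners at ωB97M-V/def2-TZVP//B3LYP-D3(BJ)/def2-SVP in the gas phase that comes to 21.5 kcal/mol.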